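The bonds to be made and broken carry their atom labels in `O=[C:3]1[CH2:2][C:5](c2cccc(Cl)c2)=[C:4](C(F)(F)F)[CH2:6][O:7]1>>O=[C:3]=[O:7].FC(F)(F)[C:4]([C:5](c1cccc(Cl)c1)=[CH2:2])=[CH2:6]`. As drawn, from left to right, this step is a retro-hetero-Diels-Alder loss of carbon dioxide from a 3,6-dihydro-2-pyranone to a diene. Two bonds break, C2-C3 and C6-O7, and each of them has one end on a methylene carbon. Four further bonds change their order: C2-C5, C4-C6 and O7-C3 each rise to a double bond, and C5-C4 drops to a single bond.

The reactant is a six-membered ring of five carbons and one oxygen. Going round it from the carbonyl carbon, C3 carries the carbonyl oxygen and is bonded to the ring oxygen O7 and to C2. C2 is a methylene carbon joined to C5. C5 and C4 share the ring double bond. C4 is joined to the second methylene carbon, C6, and C6 is bonded to O7. Every one of these six ring atoms stands in a bond that changes, and the carbonyl oxygen is the one further atom of the reacting fragment.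

The groups on the ring sit on its two alkene carbons. C5 carries a chlorophenyl group, with the chlorine meta to the aryl carbon attached to C5. C4 carries the trifluoromethyl group. C2 and C6 each bear two hydrogens and no other group. C2 stands between the carbonyl carbon C3 and the aryl-bearing C5, while C6 stands between the ring oxygen O7 and the trifluoromethyl-bearing C4.

The products take these atoms apart into two molecules. C3 leaves with O7 and the carbonyl oxygen as carbon dioxide, a linear molecule with two carbon-oxygen double bonds. The four carbons C2, C5, C4 and C6 remain as an open chain, the diene. Its two methylene ends are C2 and C6, and its two inner carbons are C5 and C4, which keep the chlorophenyl group and the trifluoromethyl group respectively. Counted from the minimum at the reactant end of the path, the energies are electronic, at B3LYP-D3(BJ)/def2-SVP in the gas phase; how far a bond has come is measured by the share made of its change in Wiberg bond order from end to end of the path. 37.8 kcal/mol up to the saddle point, -2.8 kcal/mol from end to end of the path. At the saddle point C2-C3 measures 1.76 Å (bond order 0.61) and C6-O7 measures 2.19 Å (bond order 0.27). There the two breaking bonds have come 54% of their way on the mean; in its class, 409 steps computed alike, the median is 53% and eight of ten lie between 50% and 56%: this step lies inside that span. These steps split at their median reaction energy, -0.4 kcal/mol: the half with the lower reaction energies has its saddle points at a median of 53%, the other half at 54%: within a point of each other: in this class the two halves do not part; this step is of the half with the lower reaction energies. Three classes, computed alike and ordered by their median reaction energies, each with that median and, behind it, the median of how far the bonds have come at its saddle points: a 1,3-dipolar cycloaddition of a diazo compound to an alkyne, 233 steps: -44.0 kcal/mol, 27%; a [2+2] cycloaddition of two ketenes to a 4-alkylidene beta-lactone (the diketene type), 251 steps: -30.8 kcal/mol, 33%; this step's class, 409 steps: -0.4 kcal/mol, 53%. In 0 of every 100 steps of this step's class the bond that stands in C2-C3's place is further along at the saddle point than the one in C6-O7's, in 100 the other way round; in 0 the two are level or no call can be made; in this step C6-O7 is the further along. On a next step of this step's class allow for 3 points to either side of the class's median: eight of ten or more of its steps lie within that.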